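Question: how high is the barrier of the step `C[C:4]#[C:1][CH2:9][O:2][S@:8](=O)c1cccc(Cl)c1>>C[C:4](=[C:1]=[CH2:9])[S:8](=O)(c1cccc(Cl)c1)=[O:2]`, and how far does that number differ from one level of theory to another?

At the saddle point the reacting atoms form a ring of five atoms: S8, O2, C9, C1 and C4. The left-hand structure shows how these atoms are linked. S8 carries O2, O2 is bonded to the methylene carbon C9, C9 is bonded to C1, and C1 is triple-bonded to C4, the carbon with the methyl group. The chain runs from S8 to C4, and its two ends are unbonded on the left. S8 also bears another oxygen and the chlorophenyl ring, and both stand outside this set of atoms.

The C4-S8 bond forms and the C9-O2 bond breaks. C1-C9 rises to a double bond and O2-S8 rises to a double bond, while C4-C1 is drawn triple on the left and double on the right. On the right, C4 bears the methyl group and S8, and C9 is a methylene end.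

The step drawn here, read from left to right, is a [2,3] rearrangement of a propargyl sulfinate to an allenyl sulfone.

What is open is this: how high is the saddle point above the reactant, what is the energy of the step from end to end, and how far do these numbers differ between levels? The saddle point and the minima on both sides were optimised at B3LYP-D3(BJ)/def2-SVP, and every other level here is a single point on those geometries. The level is B3LYP-D3(BJ)/def2-SVP in the gas phase, the energies are given in electronic energy and a barrier is counted from the reactant at its lowest located minimum, unless something else is named.

The climb to the saddle point comes out as a barrier of 33.7 kcal/mol in electronic energy above the reactant at its lowest located minimum at B3LYP-D3(BJ)/def2-SVP in the gas phase. A single point on the same structures yields a barrier of 35.1 kcal/mol in electronic energy above the reactant at its lowest located minimum at M06-2X/def2-TZVP//B3LYP-D3(BJ)/def2-SVP in the gas phase. The other single point brings a barrier of 32.4 kcal/mol in electronic energy above the reactant at its lowest located minimum at ωB97X-D/def2-TZVP//B3LYP-D3(BJ)/def2-SVP in the gas phase.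

Now the two ends of the step, the sulfinate and the allenyl sulfone `C=C=C(C)S(=O)(=O)c1cccc(Cl)c1`. The optimised minima give a -0.4 kcal/mol reaction energy in electronic energy between the reactant and the product, each at its lowest located minimum at B3LYP-D3(BJ)/def2-SVP in the gas phase. Next comes a -9.1 kcal/mol reaction energy in electronic energy between the reactant and the product, each at its lowest located minimum at M06-2X/def2-TZVP//B3LYP-D3(BJ)/def2-SVP in the gas phase. The remaining single point brings a -14.1 kcal/mol reaction energy in electronic energy between the reactant and the product, each at its lowest located minimum at ωB97X-D/def2-TZVP//B3LYP-D3(BJ)/def2-SVP in the gas phase.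

How far does each single point on the barrier stand from the geometry's own level? Set against B3LYP-D3(BJ)/def2-SVP, M06-2X/def2-TZVP//B3LYP-D3(BJ)/def2-SVP raises the barrier, counted from the reactant at its lowest located minimum, by 1.4 kcal/mol; both barriers are in electronic energy in the gas phase. In the same way, set against B3LYP-D3(BJ)/def2-SVP, ωB97X-D/def2-TZVP//B3LYP-D3(BJ)/def2-SVP lowers the barrier, counted from the reactant at its lowest located minimum, by 1.3 kcal/mol; both barriers are in electronic energy in the gas phase.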